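Bonds to track in `C([N:1]1Cc2c(cccc2)C1)c1ccc(o1)[N+](=O)[O-].[CH2:9](C=C)[Br:8]>>C=C[CH2:9][N+:1]1(Cc2ccccc2C1)Cc1ccc([N+](=O)[O-])o1.[Br-:8]`: N1-C9 and C9-Br8. N1-C9 forms, C9-Br8 breaks. On the left N1 has three carbon neighbours and no formal charge; on the right it has four carbon neighbours and a formal positive charge, and Br8 stands alone as bromide. C9 is the methylene carbon of the allyl bromide that bears Br8. The step is a substitution of halide by a tertiary amine.

Note to self: one saddle point can carry several correct barriers. Each number needs its kind of energy and its zero written beside it. How high is this one? In which kind of energy? Counted from which zero?

The convention for these notes: barriers start from the separated molecules, as gas-phase electronic energy, save where noted. Behind the structures and energies stands OrbMol v2, which is a neural network potential. On that footing the step has a barrier that comes to 22.1 kcal/mol in electronic energy above the separate molecules. The path started from a single starting conformer.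

The next kind of energy on my list is free energy, and the low modes there need one line. After Grimme, each vibration's entropy lies between that of a harmonic oscillator and that of a free rotor, the softer vibrations lying closer to the rotor, while zero-point energy and enthalpy stay harmonic. In free energy this step has a barrier that comes to 37.5 kcal/mol in free energy (low modes treated after Grimme, 298 K, 1 atm) above the separated molecules. In free energy, the barrier counted from the separated molecules lies 15.4 kcal/mol higher than in electronic energy.

Now the zero. With two partners there are two places to count from, and I want both written down whenever I quote this step. What does the other zero give? The calculation assigns the step a barrier that comes to 28.2 kcal/mol in electronic energy above the partners' complex. The electronic barrier is 6.1 kcal/mol higher from the complex of both partners than from the isolated molecules. Same other zero, now in free energy: this step has a barrier that comes to 31.0 kcal/mol in free energy above the complex of the two partners. The potential was built to copy ωB97M-V in def2-TZVPD.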